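In the ethyl member, `CC[c:4]1o[cH:3][cH:9][cH:2]1.FC(F)C[CH:8]=[O:6]>>CC[C@:4]12O[C@H:3]([CH:9]=[CH:2]1)[C@H:8](CC(F)F)[O:6]2`, and in the bromo member, `Br[c:4]1o[cH:3][cH:9][cH:2]1.FC(F)C[CH:8]=[O:6]>>FC(F)C[C@H:8]1[C@@H:3]2O[C@@:4](Br)([CH:2]=[CH:9]2)[O:6]1`, the group that varies stands on the ring carbon C4, directly beside the ring oxygen. On the other side of that oxygen lies C3, which carries a hydrogen in both furans. The partner in both cases is the aldehyde `[O:6]=[CH:8]CC(F)F`, whose carbonyl carbon C8 bears a hydrogen and a difluoroethyl chain. Two bonds form, C3-C8 and C4-O6. The varied group therefore sits on an atom that gains a bond, and in the drawn product C4 is joined to both the former ring oxygen and O6. Within the old ring, C9-C2 rises to a double bond, C3-C9 and C2-C4 drop to single bonds, and the carbonyl bond C8-O6 drops to a single bond as well.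

The forecaster reasoned that the fluorinated chain would leave the carbonyl electron-poor and that the electron supply of the furan would decide the barrier. It expected the ethyl group to raise the occupied orbital of the furan and to stabilize positive character at C4. The forecaster thought that bromine would lower that orbital by withdrawing electrons and would destabilize a developing cation at C4. The forecaster concluded that the ethyl member would have the lower barrier and that a clear gap would separate the two members.

The setting, unless another is named: electronic energy, ωB97M-V/def2-TZVP//B3LYP-D3(BJ)/def2-SVP, the gas phase, with a barrier measured from the separated molecules. The members are compared by their endo transition states, and the exo ones are left out. On the order of the two barriers, the blind forecast that the ethyl member would have the lower barrier holds: the barrier in electronic energy above the separated molecules at ωB97M-V/def2-TZVP//B3LYP-D3(BJ)/def2-SVP in the gas phase for the bromo member, 24.0 kcal/mol, is higher than that for the ethyl member, 20.9 kcal/mol. The blind forecast of 2.5 kcal/mol for the gap by which the ethyl member would lie below the other, both barriers taken in electronic energy above the separated molecules at ωB97M-V/def2-TZVP//B3LYP-D3(BJ)/def2-SVP in the gas phase, came out 0.6 kcal/mol too small, which counts as a hit. With bromo in place of ethyl on C4, the barrier in electronic energy above the separated molecules at ωB97M-V/def2-TZVP//B3LYP-D3(BJ)/def2-SVP in the gas phase of the bromo member lies 3.1 kcal/mol above that of the ethyl member.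

By bond order is meant the Wiberg bond order in the IAO basis, at B3LYP-D3(BJ)/def2-SVP. The group stands on C4. The bond to ask about is therefore C4-O6, set beside C3-C8. C3-C8 is further along than C4-O6 at the transition state of the ethyl member, and at the transition state of the bromo member, C3-C8 is further along than C4-O6. The two members are about the same in the mean share of their change in bond order that the two forming bonds have made, the share of its change in bond order that C3-C8 has made, the share of its change in bond order that C4-O6 has made and the synchronicity, all at the transition state. Along the path as a whole, the transition state is central in both members. At the end of the step, the reaction energy in electronic energy between the separate, relaxed molecules of the two sides at ωB97M-V/def2-TZVP//B3LYP-D3(BJ)/def2-SVP in the gas phase for the ethyl member, -2.8 kcal/mol, and that for the bromo member, -2.1 kcal/mol, are about the same. For comparison, the barrier in electronic energy above the separated molecules at B3LYP-D3(BJ)/def2-SVP in the gas phase for the bromo member, 21.4 kcal/mol, is higher than that for the ethyl member, 18.4 kcal/mol.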